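Question: for the addition `FC(F)(F)[C:4]#[N+:3][O-:8].COC[C:2](C(=O)OC)=[CH2:6]>>COC[C@:2]1(C(=O)OC)[O:8][N:3]=[C:4](C(F)(F)F)[CH2:6]1`, how high is the barrier, how long are the two forming bonds at the saddle point, and where on the path does that saddle point lie?

The forecaster thought at once of a cycloaddition in which both new bonds would be made in one pass. As drawn, C4 and O8 are the two ends of a three-atom unit with N3 in the middle, and C6 and C2 are the two carbons of a double bond. C4-C6 forms and O8-C2 forms, so a ring closes in the product. C6 is a methylene end, while C2 carries the ester group and the methoxymethyl group. Partner A is `[O-:8][N+:3]#[C:4]C(F)(F)F`, which bears N3, C4 and O8, and partner B is `[CH2:6]=[C:2](COC)C(=O)OC`, which bears C2 and C6.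

The forecaster mistook the carbon end of the three-atom unit for its more nucleophilic end toward the conjugated ester; in a nitrile oxide such as this, the more nucleophilic end is the oxygen. It reasoned that the methylene carbon should be the open and electrophilic terminus, so the carbon-carbon bond was expected to run in front. The forecaster argued that the carbon with two substituents would be harder to reach, so its bond to oxygen should still be clearly the longer of the two at the saddle point. On the barrier, the forecaster reasoned that the trifluoromethyl group would pull down the frontier orbitals of one partner while the other partner would also be poor in electrons, so no strong polarisation either way was expected. The forecaster assumed all the same that the three-atom unit would be reactive and cheap to bend, and that making one bond in front of the other should cost little energy. With both forming bonds expected to be long and the alkene carbons expected to be only mildly pyramidalised, the forecaster judged that the saddle point should lie toward the reactant side of the path.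

Now the calculation, starting with geometry. At the saddle point the reacting atoms form a ring of five atoms, with the ester carbonyl group s-cis to the reacting C2-C6 double bond. The optimised structure has C4-C6 at 2.17 Å at the transition state. The forecast of 2.15 Å for C4-C6 is 0.02 Å shorter than the calculated value and counts as a hit. The second contact is that between oxygen and the substituted carbon, and the same structure shows O8-C2 at 2.58 Å. On this distance, the forecast of 2.65 Å for O8-C2 is 0.07 Å longer than the calculated value and counts as a hit. For reference, the finished ring has C4-C6 at 1.50 Å at the product end of the path and O8-C2 at 1.47 Å.

The next question is how far the bonding itself has come. A convention is needed here: the charges are IAO charges and the bond orders are of Wiberg's kind, in the IAO basis, at B3LYP-D3(BJ)/def2-SVP. By that measure C4-C6 has covered 29% of the way to its product bond order at the transition state, and O8-C2 has covered 15% of the way to its product bond order. Averaging is done in the calculation as well: on average the two forming bonds stand at 22% of their change in bond order. As to the position of the saddle point, the blind forecast that the transition state would be early holds: this is an early transition state.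

What does it cost each molecule to reach this geometry? For the energies, the level is ωB97M-V/def2-TZVP//B3LYP-D3(BJ)/def2-SVP in the gas phase and the energies are given in electronic energy, unless something else is named; a barrier is counted from the complex of the two partners. Bending the first molecule takes 13.9 kcal/mol of electronic energy to distort partner A into its transition-state shape at B3LYP-D3(BJ)/def2-SVP in the gas phase. Reshaping the second takes 3.5 kcal/mol of electronic energy to distort partner B into its transition-state shape at B3LYP-D3(BJ)/def2-SVP in the gas phase. Against these costs stands an electronic interaction energy of -14.6 kcal/mol between the two distorted partners at the transition state at B3LYP-D3(BJ)/def2-SVP in the gas phase.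

There remains the height of the barrier from the complex, the quantity asked for. The step ends at a reaction energy in electronic energy between the minima at the two ends of the path at ωB97M-V/def2-TZVP//B3LYP-D3(BJ)/def2-SVP in the gas phase that comes to -49.4 kcal/mol. For the reference method the computed result is a barrier in electronic energy above the complex of the two partners at ωB97M-V/def2-TZVP//B3LYP-D3(BJ)/def2-SVP in the gas phase that comes to 14.0 kcal/mol. The blind forecast of 12.0 kcal/mol for the barrier in electronic energy above the complex of the two partners at ωB97M-V/def2-TZVP//B3LYP-D3(BJ)/def2-SVP in the gas phase lies 2.0 kcal/mol under the calculated value and counts as a hit.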